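`C=N[N:7]=[CH2:3].N[CH:9](O)[CH3:4]`

A ring of six reacting atoms at the saddle point, C3, H4, C4, C9, H9 and N7, holds every bond change of this step: `C=N[N:7]=[CH2:3].N[CH:9](O)[CH3:4]>>N[C:9](O)=[CH2:4].C=N[NH:7][CH3:3]`. A carbon-hydrogen bond forms, a hydrogen-nitrogen bond forms, two carbon-hydrogen bonds break, a carbon-carbon single bond becomes a double bond and a carbon-nitrogen double bond becomes a single bond: this pattern the step shares with the other members of its class, steps that start from two molecules, all from a public data set, all recomputed at one level. The class takes in which changing bonds share an atom and leaves out all else in a structure; in size the members go up to 9 non-hydrogen atoms. One reactant is a chain of four non-hydrogen atoms: two nitrogens joined by a single bond, each doubly bonded to a methylene end. Its reacting part is the C3-N7 double bond, where C3 bears two hydrogens and N7 bears the other nitrogen and no hydrogen. The other reactant has a two-carbon skeleton. C9 bears an amino group, a hydroxyl group, H9 and the methyl carbon C4, and C4 bears H4 and two further hydrogens. The two hydrogens that react therefore sit on bonded carbons, and the atoms that receive them, C3 and N7, are the two ends of one double bond. C4-H4 breaks and H4-C3 forms. C9-H9 breaks and H9-N7 forms. In the same step, C9-C4 rises to a double bond and C3-N7 drops to a single bond. New in one product is the double bond between C9, which keeps its amino and hydroxyl groups, and the methylene carbon C4. New in the other are the former H9 on N7 and the methyl carbon C3, which now bears the former H4. One level throughout, B3LYP-D3(BJ)/def2-SVP, geometries and harmonic frequencies included; 298.15 K, ideal gases at 1 atm each; in this class two molecules meet at the saddle point; each barrier is taken from the separated molecules. To the electronic barrier are added the changes in zero-point energy and thermal enthalpy and the entropy term, which is minus the temperature times the change in entropy. +9.4 kcal/mol: that is the correction of this step, whose barrier is 43.4 kcal/mol in electronic energy and 52.8 kcal/mol in free energy. Two molecules become one unit at the saddle point, so free motion turns into vibration: the entropy term alone comes to +12.5 kcal/mol. In the 43 steps counted for this class the median correction is +8.6 kcal/mol, four in five from +7.4 kcal/mol to +9.4 kcal/mol; this step's correction lies at the upper end of that range. The rule to carry over: electronic barrier plus 8.6 kcal/mol gives the barrier in free energy, within 1.2 kcal/mol for at least four in five counted steps. On this step the rule predicts 52.0 kcal/mol, the calculation finds 52.8 kcal/mol, 0.8 kcal/mol away, inside the margin. With the geometries unchanged, a better level, ωB97M-V/def2-TZVP, gives this step an electronic barrier of 58.8 kcal/mol.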